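How does `C[CH2:5]/[N:4]=[CH:8]\[CH3:2]>>C[CH:5]=[N+:4]=[CH-:8].[CH4:2]` make C2-H5 and break C2-C8 and C5-H5, and how high is its barrier?

A carbon-hydrogen bond forms, a carbon-carbon bond breaks, a carbon-hydrogen bond breaks and a carbon-nitrogen single bond becomes a double bond: this pattern the step shares with the other members of its class, steps that start from one molecule, all from two public data sets, all recomputed at one level. Membership goes by the changing bonds and by which of them share an atom, not by what else the molecule bears; the largest member has 10 non-hydrogen atoms.

The reactant is an open-chain imine with no ring and no formal charge. Its nitrogen, N4, carries a double bond to C8 and a single bond to C5, and as drawn C5 and C2 stand on the same side of that double bond. C8 bears one hydrogen and the methyl carbon C2. C5 is the methylene end of an ethyl group on nitrogen: it bears H5, one further hydrogen and a methyl group. H5 stands on C5 and C2 stands on C8, so the two atoms that join start out on opposite neighbours of N4. In this step C2-C8 breaks, C5-H5 breaks and C2-H5 forms, which makes C2 with its three hydrogens and H5 a molecule of methane. C5-N4 rises to a double bond. In the other product N4 bears two double bonds and a formal positive charge, C8 bears one hydrogen and a formal negative charge, and C5 bears one hydrogen and the methyl group.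

In this class one molecule passes through the saddle point; level, geometries and harmonic frequencies: B3LYP-D3(BJ)/def2-SVP, gas phase; both barriers count from the minimum at the reactant end of the path. A barrier with zero-point energy is the electronic barrier plus the change in the energy that vibrations retain at absolute zero. This step's barrier: 86.7 kcal/mol in electronic energy, 80.8 kcal/mol with zero-point energy; the correction is -5.9 kcal/mol. Four in five of 69 counted steps of the class show a correction from -6.5 kcal/mol to -4.4 kcal/mol, median -5.8 kcal/mol; this step's correction lies inside that range. An estimate for a further step of the class: its electronic barrier with 5.8 kcal/mol taken off, give or take 1.4 kcal/mol; at least four counted steps in five bear that out. What the median correction gives here, 80.9 kcal/mol, misses the computed 80.8 kcal/mol by 0.1 kcal/mol: inside the margin.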